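`[H]/N=[C:5](\[N:8]=[CH:2]/C)[NH:6]N`

What has to happen to the bonds? N6-C2 forms, and that is the one new bond of the step. In the reactant `[H]/N=[C:5](\[N:8]=[CH:2]/C)[NH:6]N` the atom C2 is doubly bonded to N8, N8 is singly bonded to C5, and C5 carries N6, which bears a hydrogen and an amino group. C2-N8 drops to a single bond in the same step. The product `[H]/N=[C:5]1\[N-:8][C@H:2](C)[N@@H+:6]1N` is drawn with a negative formal charge on N8 and a positive one on N6. At the saddle point the reacting atoms C2, N8, C5 and N6 form a ring of four atoms.

What has to be fixed in advance of any energy? The convention: what follows is electronic energy at B3LYP-D3(BJ)/def2-SVP in the gas phase wherever nothing else is named, with each barrier counted from the minimum at the reactant end of the path. The saddle point and the minima on both sides were optimised at B3LYP-D3(BJ)/def2-SVP, and each of the other levels is a single point on those geometries.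

How high is the climb to this saddle point? For the geometry's own level the calculation gives a barrier of 45.9 kcal/mol in electronic energy above the minimum at the reactant end of the path at B3LYP-D3(BJ)/def2-SVP in the gas phase. What does the number become once the dispersion term is left out of the level's name? The calculation gives a barrier of 46.4 kcal/mol in electronic energy above the minimum at the reactant end of the path at B3LYP/def2-SVP//B3LYP-D3(BJ)/def2-SVP in the gas phase. And with another functional and another basis set on the same structures? There the calculation gives a barrier of 47.7 kcal/mol in electronic energy above the minimum at the reactant end of the path at M06-2X/def2-TZVP//B3LYP-D3(BJ)/def2-SVP in the gas phase.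

Where does the path end in energy? The charges drawn on N8 and N6 make this a question worth asking. For the optimisation level the calculation gives a 38.2 kcal/mol reaction energy in electronic energy between the minima at the two ends of the path at B3LYP-D3(BJ)/def2-SVP in the gas phase. The next level yields a 39.0 kcal/mol reaction energy in electronic energy between the minima at the two ends of the path at B3LYP/def2-SVP//B3LYP-D3(BJ)/def2-SVP in the gas phase. The third yields a 36.2 kcal/mol reaction energy in electronic energy between the minima at the two ends of the path at M06-2X/def2-TZVP//B3LYP-D3(BJ)/def2-SVP in the gas phase.

How much does the barrier move against the geometry's own level? According to the calculation, going from B3LYP-D3(BJ)/def2-SVP to B3LYP/def2-SVP//B3LYP-D3(BJ)/def2-SVP, in electronic energy in the gas phase, moves the barrier, counted from the minimum at the reactant end of the path, by 0.5 kcal/mol, which counts as about the same. For the remaining level, going from B3LYP-D3(BJ)/def2-SVP to M06-2X/def2-TZVP//B3LYP-D3(BJ)/def2-SVP, in electronic energy in the gas phase, raises the barrier, counted from the minimum at the reactant end of the path, by 1.8 kcal/mol.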